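Reading the drawing `O=[c:1]1[o:9][n:8][c:4](-[c:3]2ccc(Oc3ccccc3)nc2)[o:2]1>>O=[C:1]=[O:9].c1ccc(Oc2cc[c:3]([N:8]=[C:4]=[O:2])cn2)cc1` from left to right, the reacting carbon C4 carries a pyridine ring through the ring carbon C3, and the reacting carbon C1 carries an oxygen on a double bond outside the ring it belongs to. That ring has five atoms, running C1, O2, C4, N8, O9 and back to C1, with a double bond between C4 and N8. None of N8, O2 and O9 carries a group outside the ring. Both neighbours of C3 in the pyridine ring are plain carbons with a hydrogen each, and one of them stands next to the pyridine nitrogen. The carbon opposite C3, also next to that nitrogen, bears a phenoxy group.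

What happens is a shift of the pyridine ring from C4 to N8 while the five-membered ring comes apart. C3-C4 breaks and C3-N8 forms. In the same step, N8-O9 breaks and C1-O2 breaks. C1 leaves with O9 and its outer oxygen as carbon dioxide, and O9-C1 rises to a double bond. The other product is an isocyanate: N8 now bears the pyridine ring at C3, C4 bears just N8 and O2, and C4-O2 rises to a double bond.

A card (a summary in numbers, counted over reactions of one class) of this reaction's class rests on 50 reactions that we have computed ourselves; each is, as drawn, a loss of carbon dioxide from a dioxazolone to an isocyanate (the Lossen type); these reactions all start from a 1,4,2-dioxazol-5-one whose position 3 bears a pyridin-3-yl ring with a group at its own position 6. The level is ωB97M-V/def2-TZVP//B3LYP-D3(BJ)/def2-SVP in the gas phase, the energies are electronic, and a barrier counts from the minimum at the reactant end of the path. With 44.5 kcal/mol as their median, eight of ten of the card's barriers fall between 44.1 kcal/mol and 45.0 kcal/mol. Estimating each member by the median of all the others gives a mean absolute error of 0.3 kcal/mol, and 100% of the members come out within two kcal/mol. The other members' median gives this reaction 44.5 kcal/mol. 44.1 kcal/mol is the barrier from this reaction's own calculation. Among the card's barriers this one lies at the lower edge of the span that holds eight of ten, within 0.1 kcal/mol of that end. The estimate stands 0.4 kcal/mol too high, which is larger than the 0.3 kcal/mol that the card errs by on the mean. At the saddle point, for C3-N8 the card's middle eight tenths run from 2.13 Å to 2.16 Å, the card's estimate is 2.15 Å, the calculated length 2.13 Å; for C3-C4 the card's middle eight tenths run from 1.52 Å to 1.53 Å, the card's estimate is 1.52 Å, the calculated length 1.52 Å; for N8-O9 the card's middle eight tenths run from 1.91 Å to 1.95 Å, the card's estimate is 1.93 Å, the calculated length 1.94 Å; for C1-O2 the card's middle eight tenths run from 2.06 Å to 2.20 Å, the card's estimate is 2.14 Å, the calculated length 2.09 Å.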